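The bonds to be made and broken stand in `C[C:1]#[N+:8][N-:2]/[C:4](C)=[C:5](/C1CCC1)[CH3:9]>>C/[CH:1]=[N:8]/[N:2]=[C:4](/C)[C:5](C1CCC1)=[CH2:9]`: H9-C1 forms and H9-C9 breaks. As drawn, from left to right, this step is a [1,6] shift of hydrogen from a methyl group, cis to the dipole on the far carbon of the vinyl group, to the nitrile carbon of an N-vinyl nitrile imine, giving an azine. This shift is one of two rival steps of this nitrile imine, and this calculation does not show it to beat the other, ring closure to a 4H-pyrazole. On the left stands the nitrile imine. Its nitrile carbon C1 carries a methyl group and is joined by a triple bond to N8. N8 holds the formal plus charge and N2 the formal minus charge. N2 is bonded to C4, which carries a methyl group of its own and is double-bonded to C5. C5 carries a cyclobutyl group and the methyl carbon C9, and H9 is one of the three hydrogens on C9. On the right stands the azine, which has no formal charges. C1 now carries the former H9 beside its methyl group, and N8-C1 is drawn as a double bond where the reactant has a triple bond. C4-N2 rises to a double bond. C5-C4 drops to a single bond, and C9-C5 rises to a double bond. C9 is now a methylene end with two hydrogens. Electronic energies in the gas phase are used throughout; one set of geometries, optimised at B3LYP-D3(BJ)/def2-SVP, serves both levels; reaction energies are differences between the reactant and the product, each at its lowest located minimum. This step's reaction energy is -25.1 kcal/mol at M06-2X/def2-TZVP and -28.8 kcal/mol at ωB97M-V/def2-TZVP; the shift is -3.7 kcal/mol. In this class, with 99 steps counted, the median shift is -3.7 kcal/mol and eight of ten fall between -5.1 kcal/mol and -2.9 kcal/mol; among those counted, this step lies inside that span. Given a further step of the class, the estimate of the reaction energy at ωB97M-V/def2-TZVP is the value at M06-2X/def2-TZVP less 3.7 kcal/mol, usually to within 1.4 kcal/mol, as far as that span reaches from the median; what the margin covers is the shift's spread among the counted steps, not the error of either level. Worked on this step, -25.1 kcal/mol less 3.7 kcal/mol makes -28.8 kcal/mol: the value at ωB97M-V/def2-TZVP, to the tenth; if the 3.7 kcal/mol is left out, the gap comes to 3.7 kcal/mol.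

How often such an estimate holds was counted on some computed cases of the class; for further cases it may hold less often.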